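What sits around the reacting atoms of `CS[C:6](=[S:9])[O:8][C@@:7](C)(C(F)(F)F)[CH3:5]`? C7 bears the trifluoromethyl group, an unlabelled methyl group, the methyl carbon C5 and the oxygen O8. C6 bears O8, a methylsulfanyl group and a double bond to S9.

What stands on the other side? The products are `CS[C:6]([SH:9])=[O:8]` and `C[C:7](C(F)(F)F)=[CH2:5]`.

The step drawn here, read from left to right, is a Chugaev elimination.

What is each product? One is a carbonyl compound in which C6 carries the methylsulfanyl group and S9 is a thiol sulfur. The other is an alkene with a methylene end at C5, and its C7 carries the trifluoromethyl group and the methyl group.

Which bond is new, and which are gone? The hydrogen H5 passes from C5 to S9: H5-S9 forms and H5-C5 breaks. C7-O8 breaks as well, and this parts the two product molecules.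

Which bonds change their order? C5-C7 rises to a double bond, O8-C6 rises to a double bond, and C6-S9 drops to a single bond.

Which atoms make up the ring of the transition state? H5, C5, C7, O8, C6 and S9 form a ring of six atoms.

Electronic energies in the gas phase are used throughout; by reaction energy is meant the difference between the separate, relaxed molecules of the two sides; the geometries come from B3LYP-D3(BJ)/def2-SVP and stay the same at both levels.

This step's reaction energy is 13.1 kcal/mol at B3LYP-D3(BJ)/def2-SVP and 10.2 kcal/mol at ωB97M-V/def2-TZVP: the reaction energy shifts by -2.9 kcal/mol.

For this class (148 counted steps), the shift has a median of -2.2 kcal/mol, eight of ten from -3.2 kcal/mol to -0.7 kcal/mol; this step, one of those counted, lies inside that span.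

On a further step of the class, the reaction energy at ωB97M-V/def2-TZVP is estimated as the one at B3LYP-D3(BJ)/def2-SVP less 2.2 kcal/mol, with a margin of 1.5 kcal/mol (how far the span above reaches from its median); what the margin covers is the shift's spread among the counted steps, not the error of either level.

On this step: 13.1 kcal/mol less 2.2 kcal/mol gives 10.9 kcal/mol, against 10.2 kcal/mol at ωB97M-V/def2-TZVP; the difference, 0.7 kcal/mol, is inside the margin.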